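`CC(C)C[C:8]#[CH:5].C[B:3](Cl)[Cl:6]`

The alkyne carries its two reacting carbons at the end of a carbon chain. C5 is the terminal alkyne carbon and bears one hydrogen atom. C8 is the internal alkyne carbon and bears an isobutyl group, attached through its methylene carbon; next to that methylene carbon stands a methine carbon with two methyl groups. The alkyne holds carbon and hydrogen alone. The boron partner is methylboron dichloride: B3 bears a methyl group and two chlorine atoms, one of which is labelled Cl6. The reaction as drawn is `CC(C)C[C:8]#[CH:5].C[B:3](Cl)[Cl:6]>>CC(C)C/[C:8](=[CH:5]/[Cl:6])[B:3](C)Cl`. As drawn, from left to right, this step is a haloboration of an alkyne, boron and the halogen adding to one side over four centres.

Reading the two sides against each other gives the bond changes. Two bonds form. C8-B3 joins boron to the internal alkyne carbon, the one with the isobutyl group, and C5-Cl6 joins chlorine to the terminal carbon, the one with the hydrogen atom. One bond breaks: B3-Cl6, so the chlorine atom labelled Cl6 passes from boron to carbon. C8 and C5 are joined by a triple bond in the alkyne and by a double bond in the product. Every other group stays where it stands: C5 keeps its hydrogen atom, C8 keeps the isobutyl group, and B3 keeps its methyl group and the other chlorine atom. Boron has three substituents on each side of the equation: a methyl group and two chlorine atoms in the reactant; a methyl group, one chlorine atom and C8 in the product. Apart from each other, C8 and C5 each carry one substituent in the alkyne and two in the product. C8 ends up with boron and the isobutyl group, and C5 with chlorine and hydrogen. In the product as drawn, B3 and Cl6 stand on the same side of the double bond, and the isobutyl group stands across from Cl6. How far have these three forming and breaking bonds come at the saddle point of this path?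

Energies are electronic, at B3LYP-D3(BJ)/def2-SVP in the gas phase, counted from the complex of the two partners; how far a bond has come means the share made of its change in Wiberg bond order between the path's two ends. The barrier comes to 22.0 kcal/mol, the reaction energy to -7.4 kcal/mol. At the saddle point C8-B3 measures 1.70 Å (bond order 0.64), C5-Cl6 measures 2.39 Å (bond order 0.29) and B3-Cl6 measures 1.98 Å (bond order 0.76). The 35 steps of its class, computed alike, have a median of 41% for how far the three forming and breaking bonds have come at the saddle point, and eight of ten lie between 36% and 46%; here it is 43% on the mean: this step lies inside that span. Cut in two at their median reaction energy, -12.2 kcal/mol, these steps part so: the more downhill half has its saddle points at a median of 40%, the other half at 43%: in this class the bonds have come less far at the saddle points of the more downhill steps; this step is of the less downhill half. Three classes, computed alike and ordered by their median reaction energies, each with that median and, behind it, the median of how far the bonds have come at its saddle points: a 1,3-dipolar cycloaddition of a nitrile ylide to a nitrile, 37 steps: -58.2 kcal/mol, 23%; this step's class, 35 steps: -12.2 kcal/mol, 41%; a loss of carbon monoxide from a furan-2,3-dione to an alpha-oxoketene, 328 steps: +19.0 kcal/mol, 68%. Eight of ten or more of the steps of this step's class keep within 5 points of its median; allow for as much on a next step of the class; less far the more downhill that next step is.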